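The forecaster thought of one cyclic move on seeing the structures. The step as drawn is `C[CH:8]([O:9]C[C:6]#[CH:4])[CH3:3]>>C[CH:8]=[CH2:3].C1[C:6](=[CH2:4])[O:9]1`. On the left stands an ether: O9 carries the isopropyl group through its central carbon C8, and on its other side a methylene that leads to the alkyne carbons C6 and C4, with C4 at the terminal end. C3 is one of the two methyl carbons of the isopropyl group, and H3 is one of its hydrogens. On the right stand propene and a three-membered ring made of the methylene carbon, C6 and O9, with C4 outside the ring as the end of a double bond. Reading the drawing, H3 must leave C3 and arrive on C4, so C3-H3 breaks and C4-H3 forms. C8-O9 breaks as well and O9-C6 forms, so the oxygen swaps one carbon partner for another and keeps the methylene. C8-C3 rises to a double bond, the one in propene, and the triple bond C6-C4 drops to a double bond. The reacting atoms C3, C8, O9, C6, C4 and H3 form a ring of six atoms at the transition state.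

The forecaster reasoned that two features should push the barrier up. The hydrogen on the move would be an unactivated methyl hydrogen, and it would have to land on an alkyne carbon. The forecaster expected that landing to be awkward because the nearly linear alkyne fragment would have to bend. The new oxygen-carbon bond would close a three-membered ring with an exocyclic double bond, and the forecaster judged that product a high-energy species. One factor should help. The forecaster thought the ether bond at the secondary carbon C8 somewhat weak, and it reasoned that breaking it would give the stable double bond of propene. The forecaster judged the whole step strongly uphill. It concluded that the saddle should be late. At such a saddle the ether bond C8-O9 should already be stretched. The hydrogen should by then stand close to C4. The forecaster guessed one figure for the barrier and one each for those two distances.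

Now the calculation, and the energy comes first. The level is B3LYP-D3(BJ)/def2-SVP in the gas phase and the energies are given in electronic energy, unless something else is named; a barrier is counted from the minimum at the reactant end of the path. The path carries a reaction energy of 16.7 kcal/mol in electronic energy between the minima at the two ends of the path at B3LYP-D3(BJ)/def2-SVP in the gas phase. For the climb itself, the step carries a barrier in electronic energy above the minimum at the reactant end of the path at M06-2X/def2-TZVP//B3LYP-D3(BJ)/def2-SVP in the gas phase that comes to 90.4 kcal/mol. Next comes a barrier in electronic energy above the minimum at the reactant end of the path at ωB97M-V/def2-TZVP//B3LYP-D3(BJ)/def2-SVP in the gas phase that comes to 87.5 kcal/mol. The third figure is a barrier in electronic energy above the minimum at the reactant end of the path at B3LYP-D3(BJ)/def2-SVP in the gas phase that comes to 79.3 kcal/mol. The blind forecast of 68.0 kcal/mol for the barrier in electronic energy above the minimum at the reactant end of the path at B3LYP-D3(BJ)/def2-SVP in the gas phase was 11.3 kcal/mol too low.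

The ring of atoms at the saddle point comes next, starting with the hydrogen on arrival. The finished bond shows a C4-H3 distance of 1.09 Å at the product end of the path, and the saddle point shows a C4-H3 distance of 1.36 Å at the transition state. The forecast of 1.45 Å for C4-H3 was 0.09 Å too long, which counts as a hit. The bond that the hydrogen leaves goes from a C3-H3 distance of 1.10 Å at the reactant end of the path to a C3-H3 distance of 1.37 Å at the transition state. The ether bond starts out with a C8-O9 distance of 1.43 Å at the reactant end of the path and reaches a C8-O9 distance of 2.30 Å at the transition state. The forecast of 2.10 Å for C8-O9 was 0.20 Å too short. The oxygen's new partner stands off with an O9-C6 distance of 2.17 Å, against an O9-C6 distance of 1.35 Å at the product end of the path in the finished ring.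

Distances give one view of the saddle point, and electron counts give another. For those, the bond orders are of Wiberg's kind, in the IAO basis and the charges are IAO charges. The two contacts to the moving hydrogen show a C4-H3 bond order of 0.41 at the transition state and a C3-H3 bond order of 0.44. The two contacts to the oxygen show a C8-O9 bond order of 0.28 and an O9-C6 bond order of 0.30. Between the carbons the calculation finds a C8-C3 bond order of 1.43 and a C6-C4 bond order of 2.40. The oxygen O9 carries a charge of -0.39 e on O9 at the reactant end of the path and then a charge of -0.58 e on O9 at the transition state. Measured against the finished bonds, C8-O9 has covered 70% of the way to its product bond order, while C3-H3 has covered 55% of the way to its product bond order. On the forming side, C4-H3 has covered 44% of the way to its product bond order, and O9-C6 has covered 26% of the way to its product bond order. On average the four forming and breaking bonds stand at 49% of their change in bond order, with a synchronicity of 0.81 at the transition state. The path has a single stage, and along the path O9-C6 lags behind C8-O9. As to where the saddle stands on the path, the blind forecast that the transition state would be late does not hold: the saddle point is central.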